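Let's start with what is on the board: `C=C[C:5]#[N+:7][O-:3].C[C:1]#[C:6]C>>C=C[c:5]1[n:7][o:3][c:6](C)[c:1]1C`. On the left, a vinyl group sits on C5. C5 is joined to N7 by a triple bond as drawn, N7 carries the formal positive charge, and the O3 attached to it carries the formal negative charge. In the other molecule, C1 and C6 share a triple bond, and each of them bears one methyl group. The step drawn here, read from left to right, is a 1,3-dipolar cycloaddition of a nitrile oxide to an alkyne.

Two bonds form, C5-C1 and O3-C6. The product is a five-membered ring, and the vinyl group and both methyl groups are still in place on it, on C5, C1 and C6. At the saddle point, the reacting atoms form a ring of five atoms. We have that saddle point and the minima on both sides as optimised at B3LYP-D3(BJ)/def2-SVP, and every other level here is a single point on those geometries.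

What, then, does each other level do to the barrier? How high is the barrier at each level? And what energy separates the two sides?

For what comes next, unless something else is named, barriers are counted from the separated molecules and given in electronic energy, in the gas phase, at B3LYP-D3(BJ)/def2-SVP. We take the shifts first, beginning with the level whose name starts like that of the geometry's own. Set against B3LYP-D3(BJ)/def2-SVP, B3LYP/6-31G(d)//B3LYP-D3(BJ)/def2-SVP raises the barrier, counted from the separated molecules, by 4.4 kcal/mol; both barriers are in electronic energy in the gas phase. The next single point keeps the basis set of the geometry's level. Set against B3LYP-D3(BJ)/def2-SVP, ωB97X-D/def2-SVP//B3LYP-D3(BJ)/def2-SVP raises the barrier, counted from the separated molecules, by 4.0 kcal/mol; both barriers are in electronic energy in the gas phase.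

Now we write up the barriers themselves, with the geometry's own level at the head of the row. Keeping the structures of the saddle point and of the minima on both sides as B3LYP-D3(BJ)/def2-SVP gave them, the barrier in electronic energy above the separated molecules in the gas phase is 13.8 kcal/mol at B3LYP-D3(BJ)/def2-SVP, 18.2 kcal/mol at B3LYP/6-31G(d) and 17.8 kcal/mol at ωB97X-D/def2-SVP.

That leaves the two sides of the arrow, taken in the same order of levels. The calculation opens with a reaction energy of -78.4 kcal/mol at B3LYP-D3(BJ)/def2-SVP in the gas phase, in electronic energy, between the separate, relaxed molecules of the two sides. The first single point brings a reaction energy of -75.4 kcal/mol at B3LYP/6-31G(d)//B3LYP-D3(BJ)/def2-SVP in the gas phase, in electronic energy, between the separate, relaxed molecules of the two sides. The second single point brings a reaction energy of -84.6 kcal/mol at ωB97X-D/def2-SVP//B3LYP-D3(BJ)/def2-SVP in the gas phase, in electronic energy, between the separate, relaxed molecules of the two sides.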